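`[CH2:9]=[N+:2]=[N-:7].C[C:8](C)=[CH:6]C1CCCC1`

Notes on this step, for later. Start with what hangs on the reacting atoms. On the alkene side, C8 carries two methyl groups, while C6 carries one hydrogen and a cyclopentyl ring. On the other side, C9 is a methylene end with two hydrogens, N2 is the central nitrogen and N7 the terminal one. As drawn: `[CH2:9]=[N+:2]=[N-:7].C[C:8](C)=[CH:6]C1CCCC1>>C[C:8]1(C)[N:7]=[N:2][CH2:9][C@H:6]1C1CCCC1`. As drawn, from left to right, this step is a 1,3-dipolar cycloaddition of a diazo compound to an alkene. C9-C6 forms and N7-C8 forms. The C6-C8 bond drops to a single bond. C9-N2 drops to a single bond too. The product has a five-membered ring made of C6, C8, N7, N2 and C9, with the cyclopentyl ring still on C6 and both methyl groups still on C8, now a quaternary carbon.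

What could one foresee from the drawing alone? The forecaster reasoned that an unactivated, trisubstituted alkene would be a sluggish partner. It expected the cyclopentyl group to have to rotate away from the approaching dipole. The forecaster judged that the diazo partner would be small and reactive, with a low cost for bending. The barrier should then lie somewhat above that of a simple monosubstituted alkene. The forecaster reasoned that two pi bonds would be traded for a carbon-carbon sigma bond and a carbon-nitrogen sigma bond. It thought the nitrogen-nitrogen linkage would relax into a proper double bond. It expected a favourable reaction energy.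

Now the height of the climb. What follows is electronic energy at ωB97M-V/def2-TZVP on geometries from B3LYP-D3(BJ)/def2-SVP in the gas phase, with each barrier counted from the separated molecules, wherever nothing else is named. The calculation puts the saddle point at an 18.9 kcal/mol barrier in electronic energy above the separated molecules at ωB97M-V/def2-TZVP//B3LYP-D3(BJ)/def2-SVP in the gas phase. Concerning that height, the blind forecast of 18.0 kcal/mol for the barrier in electronic energy above the separated molecules at ωB97M-V/def2-TZVP//B3LYP-D3(BJ)/def2-SVP in the gas phase proved 0.9 kcal/mol too low, which counts as a hit.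

Next comes the kind of energy, starting from that bare electronic value. Zero-point energy brings a 20.8 kcal/mol barrier in electronic energy with zero-point energy above the separated molecules at ωB97M-V/def2-TZVP//B3LYP-D3(BJ)/def2-SVP in the gas phase. Enthalpy gives a 19.8 kcal/mol barrier in enthalpy above the separated molecules at ωB97M-V/def2-TZVP//B3LYP-D3(BJ)/def2-SVP in the gas phase. The free energy of activation is the gap in Gibbs free energy between the saddle point and the starting molecules, the quantity that enters a rate expression. Free energy stands at a 33.9 kcal/mol barrier in free energy (harmonic, 1 atm) above the separated molecules at ωB97M-V/def2-TZVP//B3LYP-D3(BJ)/def2-SVP in the gas phase. Low modes after Grimme give a 33.5 kcal/mol barrier in free energy (low modes after Grimme, 1 atm) above the separated molecules at ωB97M-V/def2-TZVP//B3LYP-D3(BJ)/def2-SVP in the gas phase. Switching the standard state gives a 32.0 kcal/mol barrier in free energy (harmonic, 1 M) above the separated molecules at ωB97M-V/def2-TZVP//B3LYP-D3(BJ)/def2-SVP in the gas phase. With both switches, the figure is a 31.6 kcal/mol barrier in free energy (low modes after Grimme, 1 M) above the separated molecules at ωB97M-V/def2-TZVP//B3LYP-D3(BJ)/def2-SVP in the gas phase.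

On to the level of theory. With the saddle point and the minima on both sides kept as optimised at B3LYP-D3(BJ)/def2-SVP, the barrier in electronic energy above the separated molecules in the gas phase comes to 15.2 kcal/mol at B3LYP-D3(BJ)/def2-SVP, 22.4 kcal/mol at B3LYP/6-31G(d), 18.0 kcal/mol at B3LYP-D3(BJ)/def2-TZVP, 18.7 kcal/mol at ωB97X-D/6-311+G(d,p) and 18.9 kcal/mol at ωB97M-V/def2-TZVP. Shift by shift, from B3LYP-D3(BJ)/def2-SVP to B3LYP/6-31G(d)//B3LYP-D3(BJ)/def2-SVP the barrier, counted from the separated molecules, rises by 7.2 kcal/mol; both barriers are in electronic energy in the gas phase. Next, from B3LYP-D3(BJ)/def2-SVP to B3LYP-D3(BJ)/def2-TZVP//B3LYP-D3(BJ)/def2-SVP the barrier, counted from the separated molecules, rises by 2.8 kcal/mol; both barriers are in electronic energy in the gas phase. Last in line, from B3LYP-D3(BJ)/def2-SVP to ωB97X-D/6-311+G(d,p)//B3LYP-D3(BJ)/def2-SVP the barrier, counted from the separated molecules, rises by 3.5 kcal/mol; both barriers are in electronic energy in the gas phase.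

Where does the step lead? The step has a reaction energy that comes to -40.1 kcal/mol in electronic energy between the separate, relaxed molecules of the two sides at ωB97M-V/def2-TZVP//B3LYP-D3(BJ)/def2-SVP in the gas phase. The blind forecast of -41.0 kcal/mol for the reaction energy in electronic energy between the separate, relaxed molecules of the two sides at ωB97M-V/def2-TZVP//B3LYP-D3(BJ)/def2-SVP in the gas phase proved 0.9 kcal/mol too low, which counts as a hit. The path has a reaction energy that comes to -36.2 kcal/mol in electronic energy between the minima at the two ends of the path at ωB97M-V/def2-TZVP//B3LYP-D3(BJ)/def2-SVP in the gas phase. The geometry level gives a reaction energy that comes to -28.5 kcal/mol in electronic energy between the minima at the two ends of the path at B3LYP-D3(BJ)/def2-SVP in the gas phase.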